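The question is which bonds change in `C1CC1[C@H:4]1[CH:6]=[CH:9][CH2:1][N:5]=[N:8]1>>C1CC1/[CH:4]=[CH:6]\[CH:9]=[CH2:1].[N:8]#[N:5]` and where this step stands in its class. A cyclopropyl group and one hydrogen sit on C4 of the reactant `[CH:9]1=[CH:6][C@H:4](C2CC2)[N:8]=[N:5][CH2:1]1`, and C4 is drawn as a stereocentre; the other reacting carbon, C1, is a methylene group, and the double bond between C6 and C9 lies next to both. The step drawn here, read from left to right, is a retro-Diels-Alder loss of dinitrogen from a 3,6-dihydropyridazine to a diene. The reactant is a six-membered ring that holds one nitrogen-nitrogen double bond. The product side has two separate molecules: the diene `[CH2:1]=[CH:9]/[CH:6]=[CH:4]\C1CC1`, with the cyclopropyl group at C4 and C1 as its terminal methylene, and dinitrogen `[N:8]#[N:5]`. C4-N8 breaks and C1-N5 breaks, and no bond forms between atoms that were unbonded in the reactant. C4-C6 rises to a double bond, C9-C1 rises to a double bond, and C6-C9 drops to a single bond. N5-N8, drawn double in the ring, is drawn triple in dinitrogen. The comparison is of electronic energies in the gas phase; one set of geometries, optimised at B3LYP-D3(BJ)/def2-SVP, serves both levels; reaction energies are differences between the separate, relaxed molecules of the two sides. This step's reaction energy is -39.6 kcal/mol at M06-2X/def2-TZVP and -38.4 kcal/mol at ωB97M-V/def2-TZVP; the shift is +1.2 kcal/mol. Within the class, over 345 counted steps, shifts run from +0.6 kcal/mol to +1.8 kcal/mol in eight cases of ten, with a median of +1.1 kcal/mol; this step, one of those counted, lies inside that span. For a further step in this class, its reaction energy at M06-2X/def2-TZVP plus 1.1 kcal/mol stands for the one at ωB97M-V/def2-TZVP, allowing 0.7 kcal/mol, as far as that span reaches from the median; the margin is on the shift between the two levels alone, not on how accurate either level is. On this step: -39.6 kcal/mol plus 1.1 kcal/mol gives -38.5 kcal/mol; at ωB97M-V/def2-TZVP the calculation gives -38.4 kcal/mol, 0.1 kcal/mol away, inside the margin.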